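In `CC(C)C[C:9]#[CH:7].C1CO[BH:3]O1>>CC(C)C[C:9](=[CH2:7])[B:3]1OCCO1`, the bonds to be made are C9-B3 and C7-H3, and the bond to be broken is B3-H3. The carbon pair C9-C7 is drawn triple in `[CH:7]#[C:9]CC(C)C` and double in `[CH2:7]=[C:9](CC(C)C)[B:3]1OCCO1`. As drawn, from left to right, this step is a hydroboration of an alkyne by a free monomeric borane, boron and hydrogen adding to one side over four centres. Boron ends on C9, the inner carbon that carries the branched chain, and H3 ends on the terminal carbon C7. The five-membered ring of `B1OCCO1` stands unchanged in the product.

How high is the saddle point between these two ends? Is that height one number, or does it depend on the kind of energy quoted? And what happens to it when the geometries stay and the level of theory changes? A number needs a convention: energies are given in electronic energy at ωB97M-V/def2-TZVP//B3LYP-D3(BJ)/def2-SVP in the gas phase and a barrier is counted from the separated molecules, unless something else is named. For this saddle point the calculation gives a barrier that comes to 33.7 kcal/mol above the separated molecules, in electronic energy at ωB97M-V/def2-TZVP//B3LYP-D3(BJ)/def2-SVP in the gas phase.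

The kinds of energy now follow one another, starting from this bare electronic energy. Zero-point energy comes in at the start: the barrier, counted from the separated molecules, moves by 0.0 kcal/mol when electronic energy with zero-point energy takes the place of electronic energy at B3LYP-D3(BJ)/def2-SVP in the gas phase: the two values count as about the same. Enthalpy is next, with a barrier that comes to 33.2 kcal/mol above the separated molecules, in enthalpy at ωB97M-V/def2-TZVP//B3LYP-D3(BJ)/def2-SVP in the gas phase. Compared at the geometry's own level, the barrier, counted from the separated molecules, moves by 0.5 kcal/mol when enthalpy takes the place of electronic energy at B3LYP-D3(BJ)/def2-SVP in the gas phase: the two values count as about the same. The move to free energy brings a barrier that comes to 45.6 kcal/mol above the separated molecules, in free energy (harmonic, 1 atm) at ωB97M-V/def2-TZVP//B3LYP-D3(BJ)/def2-SVP in the gas phase. On the same comparison, the barrier, counted from the separated molecules, rises by 11.9 kcal/mol when free energy (harmonic, 1 atm) takes the place of electronic energy at B3LYP-D3(BJ)/def2-SVP in the gas phase.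

The treatment of low modes after Grimme gives each vibration an entropy between that of a harmonic oscillator and that of a free rotor, nearer the rotor the softer the vibration, while zero-point energy and enthalpy stay harmonic. This treatment brings a barrier that comes to 46.3 kcal/mol above the separated molecules, in free energy (low modes after Grimme, 1 atm) at ωB97M-V/def2-TZVP//B3LYP-D3(BJ)/def2-SVP in the gas phase. Alongside it stands the shift: the barrier, counted from the separated molecules, rises by 12.6 kcal/mol when free energy (low modes after Grimme, 1 atm) takes the place of electronic energy at B3LYP-D3(BJ)/def2-SVP in the gas phase. A change of standard state comes last among the kinds of energy. The harmonic treatment then gives a barrier that comes to 43.7 kcal/mol above the separated molecules, in free energy (harmonic, 1 M) at ωB97M-V/def2-TZVP//B3LYP-D3(BJ)/def2-SVP in the gas phase, and the barrier, counted from the separated molecules, rises by 10.0 kcal/mol when free energy (harmonic, 1 M) takes the place of electronic energy at B3LYP-D3(BJ)/def2-SVP in the gas phase. The treatment after Grimme gives a barrier that comes to 44.4 kcal/mol above the separated molecules, in free energy (low modes after Grimme, 1 M) at ωB97M-V/def2-TZVP//B3LYP-D3(BJ)/def2-SVP in the gas phase, and the barrier, counted from the separated molecules, rises by 10.7 kcal/mol when free energy (low modes after Grimme, 1 M) takes the place of electronic energy at B3LYP-D3(BJ)/def2-SVP in the gas phase.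

What remains is the level of theory, and the electronic energy serves again as the quantity under study. Side by side, on the geometries optimised at B3LYP-D3(BJ)/def2-SVP, the saddle point's and those of the minima on both sides, the barrier in electronic energy above the separated molecules in the gas phase comes to 30.9 kcal/mol at B3LYP-D3(BJ)/def2-SVP, 38.8 kcal/mol at B3LYP/6-31G(d), 23.9 kcal/mol at PBE0-D3(BJ)/def2-SVP, 28.8 kcal/mol at PBE0-D3(BJ)/def2-TZVP and 33.7 kcal/mol at ωB97M-V/def2-TZVP. Each level can also be set against the level of the geometries. In electronic energy in the gas phase, the change from B3LYP-D3(BJ)/def2-SVP to B3LYP/6-31G(d)//B3LYP-D3(BJ)/def2-SVP raises the barrier, counted from the separated molecules, by 7.9 kcal/mol. Likewise, in electronic energy in the gas phase, the change from B3LYP-D3(BJ)/def2-SVP to PBE0-D3(BJ)/def2-SVP//B3LYP-D3(BJ)/def2-SVP lowers the barrier, counted from the separated molecules, by 7.0 kcal/mol. With the second basis set for that functional, in electronic energy in the gas phase, the change from B3LYP-D3(BJ)/def2-SVP to PBE0-D3(BJ)/def2-TZVP//B3LYP-D3(BJ)/def2-SVP lowers the barrier, counted from the separated molecules, by 2.1 kcal/mol.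

Where does the path lead beyond the saddle point? The step has a reaction energy of -40.5 kcal/mol between the minima at the two ends of the path, in electronic energy at ωB97M-V/def2-TZVP//B3LYP-D3(BJ)/def2-SVP in the gas phase. The geometry's level gives a reaction energy of -42.2 kcal/mol between the minima at the two ends of the path, in electronic energy at B3LYP-D3(BJ)/def2-SVP in the gas phase.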